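Note to self, groups first, straight off the drawing: `C[N+:8](C)([C@@H:3](C1OCCO1)[CH:5]=[CH2:9])[O-:7]>>C[N:8](C)[O:7][CH2:9]/[CH:5]=[CH:3]/C1OCCO1`. N8 is the positive centre: it carries two methyl groups, the negatively charged O7, and C3. C3 is a stereocentre with one hydrogen, the vinyl carbon C5, and a five-membered ring with two oxygens, attached through the ring carbon that sits between those oxygens. C5 has one hydrogen and is double-bonded to C9, the terminal methylene. As drawn, from left to right, this step is a [2,3]-Meisenheimer rearrangement of an allylic amine oxide. Bond by bond: C3-N8 breaks and C9-O7 forms, with the new bond on the methylene end of the vinyl group. C5-C3 rises to a double bond and C9-C5 drops to a single bond. What is new in `C[N:8](C)[O:7][CH2:9]/[CH:5]=[CH:3]/C1OCCO1`: O7 now bridges N8 and C9, both charges are gone, C9 is a methylene on the alkene carbon C5, and C3 is an alkene carbon bearing the ring and one hydrogen, with the double bond drawn E. Both barriers start from the reactant at its lowest located minimum; B3LYP-D3(BJ)/def2-SVP, gas phase, is the level of geometries, harmonic frequencies and energies alike; in this class one molecule passes through the saddle point. A barrier with zero-point energy is the electronic barrier plus the change in the energy that vibrations retain at absolute zero. On this step a correction of -1.2 kcal/mol links the electronic barrier, 9.7 kcal/mol, to the barrier with zero-point energy, 8.5 kcal/mol. 91 steps counted for the class: a median correction of -1.5 kcal/mol, four in five between -1.9 kcal/mol and -0.9 kcal/mol; this step's correction lies inside that range. The class's lesson for a further step: electronic barrier less 1.5 kcal/mol for the barrier with zero-point energy; a margin of 0.6 kcal/mol covered at least four in five counted steps. Checked on this step itself: 8.2 kcal/mol from the rule, 8.5 kcal/mol from the calculation, a distance of 0.3 kcal/mol, inside the margin. B3LYP-D3(BJ)/def2-SVP puts this step's electronic barrier too low: on the same geometries ωB97M-V/def2-TZVP gives 20.7 kcal/mol.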